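Take the reaction as drawn, and read off what sits at each reacting atom: `COc1ccc([N:5]=[N+:1]=[N-:3])cc1.C[C:4]#[C:6]Br>>COc1ccc(-[n:5]2[n:1][n:3][c:6](Br)[c:4]2C)cc1`. The step drawn here, read from left to right, is a 1,3-dipolar cycloaddition of an azide to an alkyne. What stands on the left? One molecule is para-methoxyphenyl azide: a benzene ring with a methoxy group on one carbon and, on the carbon across the ring, the azide chain N5, N1, N3. N5 is the nitrogen bonded to the benzene ring, N1 is the middle nitrogen with a formal plus charge, and N3 is the end nitrogen with a formal minus charge and no further substituent. The other molecule is an alkyne with two different ends: C4 carries a methyl group, C6 carries a bromine atom, and a triple bond joins them. And the right side? You see one molecule, drawn with no formal charges and built around a triazole, a five-membered ring of N5, N1, N3, C6 and C4. Which bonds are new there? Two: N5-C4 and N3-C6. Notice the pairing that the labels give you: the nitrogen with the benzene ring is joined to the carbon with the methyl group, and the end nitrogen is joined to the carbon with the bromine atom. Which bonds are gone? The drawing shows no atom leaving, and every pair of atoms bonded on the left is still bonded on the right; C4-C6 is a triple bond on the left and a ring bond on the right. Each reaction energy is taken between the separate, relaxed molecules of the two sides; electronic energies in the gas phase are used throughout; one set of geometries, optimised at B3LYP-D3(BJ)/def2-SVP, serves both levels. For this step the calculation gives a reaction energy of -73.4 kcal/mol at B3LYP-D3(BJ)/def2-SVP and of -67.0 kcal/mol at B3LYP-D3(BJ)/def2-TZVP; the shift is +6.4 kcal/mol. In this class, with 427 steps counted, the shift has a median of +8.2 kcal/mol, eight of ten from +7.1 kcal/mol to +9.3 kcal/mol; this step is among those counted and lies under that span. Given a further step of the class, the reaction energy at B3LYP-D3(BJ)/def2-TZVP is estimated as the one at B3LYP-D3(BJ)/def2-SVP plus 8.2 kcal/mol, allowing 1.1 kcal/mol (how far that span reaches from its median); the margin is on the shift between the two levels alone, not on how accurate either level is. Applied to this step, the rule turns -73.4 kcal/mol into -65.2 kcal/mol (plus 8.2 kcal/mol); at B3LYP-D3(BJ)/def2-TZVP the calculation gives -67.0 kcal/mol, a gap of 1.8 kcal/mol, outside the margin.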